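The question is how high the barrier of `C[NH:3][CH:4](C)[CH2:9][OH:6]>>C[NH:3][CH2:9][CH:4](C)[OH:6]` lies and what its transition state looks like.

The forecaster pictured a double exchange of two heteroatoms across the carbon-carbon bond on seeing these structures, and it reasoned that C4, C9, N3 and O6 would all be partly bonded at once in a four-membered arrangement. The drawings give the bookkeeping. On the left N3 carries a methyl group and stands on C4, which bears a methyl group of its own, while O6 stands on C9. On the right the two heteroatoms have changed carbons, and the carbon-carbon bond between C4 and C9 remains on both sides. C9-N3 forms, C4-O6 forms, C9-O6 breaks and C4-N3 breaks.

The forecaster reasoned that both migrating atoms would have to bridge the carbon-carbon bond at once. It pictured each carbon caught between tetrahedral and planar, with two partial bonds apiece. It argued that no neighbouring lone pair would relieve the developing electron deficiency enough to lower the barrier substantially. The forecaster thought that the lone pairs on N3 and O6 would help a little, but that the price of breaking two strong carbon-heteroatom bonds would stay, with only partial repayment from the forming bonds. The forecaster concluded that this cost would set the barrier.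

For the shape of the transition state, the forecaster reasoned that moving nitrogen from a secondary to a primary carbon and oxygen the other way would largely cancel in energy. It expected a nearly symmetric exchange, close to thermoneutral. The forecaster concluded that the transition state should sit centrally, with the two bonds at C9 each roughly equally advanced. The forecaster reasoned that C9-N3 would be somewhat the longer of those two because a carbon-nitrogen bond should be intrinsically longer than a carbon-oxygen bond.

Now the calculation. Energies are given in electronic energy at ωB97M-V/def2-TZVP//B3LYP-D3(BJ)/def2-SVP in the gas phase, unless something else is named, and a barrier is counted from the minimum at the reactant end of the path. The climb through the four-membered ring comes out as a barrier of 87.6 kcal/mol in electronic energy above the minimum at the reactant end of the path at ωB97M-V/def2-TZVP//B3LYP-D3(BJ)/def2-SVP in the gas phase. The blind forecast of 65.0 kcal/mol for the barrier in electronic energy above the minimum at the reactant end of the path at ωB97M-V/def2-TZVP//B3LYP-D3(BJ)/def2-SVP in the gas phase lies 22.6 kcal/mol under the calculated value. Next comes a reaction energy in electronic energy between the minima at the two ends of the path at ωB97M-V/def2-TZVP//B3LYP-D3(BJ)/def2-SVP in the gas phase that comes to -1.1 kcal/mol.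

The optimised saddle point has a single imaginary frequency of 841i cm-1. Take the two forming bonds in that motion. Of the stretching of the four forming and breaking bonds in the imaginary mode, C9-N3 makes up 27%, and of the stretching of the four forming and breaking bonds in the imaginary mode, C4-O6 makes up 22%. Then the two breaking bonds. Of the stretching of the four forming and breaking bonds in the imaginary mode, C9-O6 makes up 25%, and of the stretching of the four forming and breaking bonds in the imaginary mode, C4-N3 makes up 26%.

The geometry comes bond by bond. C9-N3 is the bond that forms at C9. The path ends on C9-N3 at 1.45 Å at the product end of the path, and the saddle point has C9-N3 at 1.71 Å at the transition state. The forecast of 2.05 Å for C9-N3 is 0.34 Å longer than the calculated value. C9-O6 is the bond that breaks at the same carbon. The path opens on C9-O6 at 1.41 Å at the reactant end of the path, and the saddle point shows C9-O6 at 2.15 Å at the transition state. The forecast of 2.00 Å for C9-O6 is 0.15 Å shorter than the calculated value and counts as a hit. The guess that C9-N3 would be longer than C9-O6 at the transition state does not hold.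

The bonds at C4 complete the set. The two ends of the path have C4-N3 at 1.46 Å at the reactant end of the path and C4-O6 at 1.42 Å at the product end of the path. The saddle point has C4-N3 at 1.75 Å at the transition state and C4-O6 at 2.20 Å. The two distances from oxygen to carbon can now be set side by side. C4-O6 at the transition state, 2.20 Å, is longer than C9-O6, 2.15 Å.

Next, how far each bond has come. By bond order is meant the Wiberg bond order in the IAO basis, by charge the IAO charge, at B3LYP-D3(BJ)/def2-SVP. The forming pair has a C9-N3 bond order of 0.64 at the transition state and a C4-O6 bond order of 0.21. The breaking pair has a C9-O6 bond order of 0.23 and a C4-N3 bond order of 0.60.

Then the charges on the two heteroatoms. The path opens with O6 with a charge of -0.54 e at the reactant end of the path and N3 with a charge of -0.40 e. The saddle point carries O6 with a charge of -0.87 e at the transition state and N3 with a charge of -0.32 e.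

Progress puts the bond orders on one scale. C9-N3 stands at 62% of its change in bond order, and C4-O6 stands at 19% of its change in bond order. C9-O6 stands at 79% of its change in bond order, and C4-N3 stands at 41% of its change in bond order. C9-O6 is further along than C4-N3 at the transition state, and C9-N3 is further along than C4-O6 at the transition state. Along the path C4-O6 lags behind C9-O6. On average the four forming and breaking bonds stand at 50% of their change in bond order at the transition state. The blind forecast that the transition state would be central holds: this is a central transition state.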